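The forecaster could see two drawn molecules, the product they give, and the list of bonds that change. It could see the level of theory and the medium that were asked for. It could see no energy, no distance and no bond order from the calculation.

What do the drawings hold? To name the molecules, partner A is `Br[c:1]1[cH:5][cH:3][cH:8]o1`, which bears C1, C3, C5 and C8, and partner B is `[CH2:9]=[CH:2]C(=O)NC`, which bears C2 and C9. In partner A a five-membered ring holds one oxygen atom, and the bromine stands on C1, next to that oxygen. In partner B the amide group stands on C2, and C9 is a methylene end. In the product C1-C2 and C8-C9 are new bonds, and the ring oxygen bridges C1 and C8. The reacting atoms form a ring of six at the transition state, which is of the endo kind with partner B s-cis.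

How high would the barrier be? The forecaster reasoned that the ring of partner A would give up a stabilization of its own on the way to the adduct. It expected the barrier to stand above that of a simple open-chain diene for this reason.

Which of the forming bonds would be the shorter at the saddle point? The forecaster reasoned that C1 and C2 both carry a substituent, so that the bond between them should form with more difficulty. It expected C8-C9 to close more readily, since C8 carries only hydrogen and C9 is a bare methylene. The forecaster argued that the amide group would polarize the alkene toward the same pairing of C9 with C8. The C8-C9 distance should thus be the shorter one, and the C1-C2 distance should be the longer one.

Where on the path would the saddle point lie? The forecaster thought that the reaction would release only a little energy, which should keep the transition state from coming very soon. It expected a place in the middle of the path.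

Now the optimised saddle point, beginning with the bond at the bromine-bearing carbon. The structure has C1-C2 measuring 2.27 Å at the transition state. The forecast of 2.55 Å for C1-C2 came out 0.28 Å too long.

The other forming bond joins the unsubstituted ring carbon to the methylene end. Here the geometry shows C8-C9 measuring 2.01 Å. On this distance, the forecast of 2.15 Å for C8-C9 came out 0.14 Å too long, which counts as a hit.

How far have the two bonds come by a count of electrons? A convention is needed for that: the bond orders are of Wiberg's kind, in the IAO basis and the charges are IAO charges, at B3LYP-D3(BJ)/def2-SVP. By this count C1-C2 stands at 36% of its change in bond order at the transition state, and C8-C9 stands at 52% of its change in bond order. On average the two forming bonds stand at 44% of their change in bond order. As to the place of the saddle point on the path, the blind forecast that the transition state would be central holds: the transition state is central.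

What does the climb cost? The convention for the energies comes before the number: the level is ωB97M-V/def2-TZVP//B3LYP-D3(BJ)/def2-SVP in the gas phase and the energies are given in electronic energy, unless something else is named; a barrier is counted from the separated molecules. The geometry level itself yields a barrier in electronic energy above the separated molecules at B3LYP-D3(BJ)/def2-SVP in the gas phase that comes to 12.2 kcal/mol. The calculation then arrives at a barrier in electronic energy above the separated molecules at ωB97M-V/def2-TZVP//B3LYP-D3(BJ)/def2-SVP in the gas phase that comes to 16.2 kcal/mol. The blind forecast of 22.0 kcal/mol for the barrier in electronic energy above the separated molecules at ωB97M-V/def2-TZVP//B3LYP-D3(BJ)/def2-SVP in the gas phase came out 5.8 kcal/mol too high.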